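`C/[C:3]([N:7]=[N+:4]=[N-:2])=[N:9]\c1cccnc1`

C3 carries a methyl group and, through N7, the azide chain, with N4 in the middle of that chain and N2 at its free end. C3 is also doubly bonded to N9, and N9 bears a pyridine ring. The reaction as drawn is `C/[C:3]([N:7]=[N+:4]=[N-:2])=[N:9]\c1cccnc1>>C[c:3]1[n:7][n:4][n:2][n:9]1-c1cccnc1`. The step drawn here, read from left to right, is an azide-tetrazole ring closure. N9-N2 forms, so the free end of the chain reaches N9 and a ring closes. The product holds a five-membered ring of four nitrogen atoms and one carbon atom, with the methyl group and the pyridine ring on neighbouring ring atoms.

How high is the climb to the saddle point of this closure, and which number does "the barrier" stand for? From which minimum is it counted, how far does it move between levels of theory, and how far does it move once a continuum surrounds the molecule? As a convention, barriers are counted from the reactant at its lowest located minimum; unless something else is named they are given in electronic energy, in the gas phase, at ωB97M-V/def2-TZVP//B3LYP-D3(BJ)/def2-SVP. On that count the step has a barrier of 15.2 kcal/mol in electronic energy above the reactant at its lowest located minimum at ωB97M-V/def2-TZVP//B3LYP-D3(BJ)/def2-SVP in the gas phase.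

The starting point comes next. The path has a minimum of its own at its reactant end, and the count from there gives a barrier of 15.2 kcal/mol in electronic energy above the minimum at the reactant end of the path at ωB97M-V/def2-TZVP//B3LYP-D3(BJ)/def2-SVP in the gas phase.

Now the level of theory. With the saddle point and the minima on both sides kept as optimised at B3LYP-D3(BJ)/def2-SVP, the barrier in electronic energy above the reactant at its lowest located minimum in the gas phase comes to 14.5 kcal/mol at B3LYP-D3(BJ)/def2-SVP, 13.2 kcal/mol at B3LYP/6-31G(d), 14.8 kcal/mol at B3LYP-D3(BJ)/def2-TZVP and 15.2 kcal/mol at ωB97M-V/def2-TZVP. Two of these values can be set against the level on which the geometries were optimised. For the first comparison, going from B3LYP-D3(BJ)/def2-SVP to B3LYP/6-31G(d)//B3LYP-D3(BJ)/def2-SVP, in electronic energy in the gas phase, lowers the barrier, counted from the reactant at its lowest located minimum, by 1.3 kcal/mol. For the second, going from B3LYP-D3(BJ)/def2-SVP to B3LYP-D3(BJ)/def2-TZVP//B3LYP-D3(BJ)/def2-SVP, in electronic energy in the gas phase, moves the barrier, counted from the reactant at its lowest located minimum, by 0.4 kcal/mol, which counts as about the same.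

The last variation places the molecule in a continuum, with two media and two models for each. The first medium comes through both models: going from the gas phase to a conductor-like polarizable continuum model of acetonitrile at B3LYP-D3(BJ)/def2-SVP, in electronic energy, moves the barrier, counted from the reactant at its lowest located minimum, by 0.4 kcal/mol, which counts as about the same; and going from the gas phase to the SMD (solvation model based on density) continuum model of acetonitrile at B3LYP-D3(BJ)/def2-SVP, in electronic energy, lowers the barrier, counted from the reactant at its lowest located minimum, by 1.2 kcal/mol. The second medium takes the same two models: going from the gas phase to a conductor-like polarizable continuum model of toluene at B3LYP-D3(BJ)/def2-SVP, in electronic energy, moves the barrier, counted from the reactant at its lowest located minimum, by 0.2 kcal/mol, which counts as about the same; and going from the gas phase to the SMD (solvation model based on density) continuum model of toluene at B3LYP-D3(BJ)/def2-SVP, in electronic energy, moves the barrier, counted from the reactant at its lowest located minimum, by 0.9 kcal/mol, which counts as about the same.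

Where does the step lead? The closure has a reaction energy of -16.9 kcal/mol in electronic energy between the minima at the two ends of the path at ωB97M-V/def2-TZVP//B3LYP-D3(BJ)/def2-SVP in the gas phase. The closure shows a reaction energy of -10.5 kcal/mol in electronic energy between the minima at the two ends of the path at B3LYP-D3(BJ)/def2-SVP in the gas phase.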